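`CC(=O)N(C)[c:3]1[n:2][n:4][cH:9][n:6][n:10]1.[CH:8]#[CH:5]`

How high is the barrier of this step, and how does its value depend on the kind of energy and on the starting point of the count?

The first molecule holds a six-membered ring of four nitrogens and two carbons. C3 bears an amide nitrogen that carries a methyl group and an acetyl group. C9, across the ring from C3, bears one hydrogen. N2 and N10 are the neighbours of C3, and N4 and N6 are the neighbours of C9. The partner is acetylene, with one hydrogen on each of C5 and C8. The step as drawn is `CC(=O)N(C)[c:3]1[n:2][n:4][cH:9][n:6][n:10]1.[CH:8]#[CH:5]>>CC(=O)N(C)[C@:3]12[N:2]=[N:4][C@H:9]([N:6]=[N:10]1)[CH:5]=[CH:8]2`. As drawn, from left to right, this step is a Diels-Alder reaction of an azine with an alkyne. The new bonds are C3-C8 and C9-C5. N2-N4 rises to a double bond, and N10-N6 rises to a double bond as well, while C5-C8 drops from a triple to a double bond.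

From the structures alone, the forecaster reasoned that the ring accepts electrons well. That should ease the addition. The forecaster argued that the amide nitrogen donates into the ring, and it reasoned that this slows the addition. An unactivated alkyne should also need a higher barrier than an activated one. The forecaster concluded that these opposing effects leave a barrier above that of activated partners. For the energy of the whole step, the forecaster reasoned that two strong carbon-carbon bonds replace weaker pi bonds. The reaction energy should therefore be strongly negative.

The setting, unless another is named: electronic energy, ωB97M-V/def2-TZVP//B3LYP-D3(BJ)/def2-SVP, the gas phase, with a barrier measured from the separated molecules. The calculation places the saddle point at a 17.8 kcal/mol barrier above the separated molecules, in electronic energy at ωB97M-V/def2-TZVP//B3LYP-D3(BJ)/def2-SVP in the gas phase. The blind forecast of 24.0 kcal/mol for the barrier in electronic energy above the separated molecules at ωB97M-V/def2-TZVP//B3LYP-D3(BJ)/def2-SVP in the gas phase lies 6.2 kcal/mol over the calculated value.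

Now the kinds of energy, one at a time. Zero-point energy comes first, with a 19.0 kcal/mol barrier above the separated molecules, in electronic energy with zero-point energy at ωB97M-V/def2-TZVP//B3LYP-D3(BJ)/def2-SVP in the gas phase. Enthalpy comes next, with a 17.8 kcal/mol barrier above the separated molecules, in enthalpy at ωB97M-V/def2-TZVP//B3LYP-D3(BJ)/def2-SVP in the gas phase. The free energy of activation is the difference in free energy between the transition state and the starting point of the count, at a stated temperature and standard state. The harmonic treatment yields a 30.4 kcal/mol barrier above the separated molecules, in free energy (harmonic, 1 atm) at ωB97M-V/def2-TZVP//B3LYP-D3(BJ)/def2-SVP in the gas phase. The treatment of low modes yields a 30.0 kcal/mol barrier above the separated molecules, in free energy (low modes after Grimme, 1 atm) at ωB97M-V/def2-TZVP//B3LYP-D3(BJ)/def2-SVP in the gas phase. A change of standard state brings a 28.5 kcal/mol barrier above the separated molecules, in free energy (harmonic, 1 M) at ωB97M-V/def2-TZVP//B3LYP-D3(BJ)/def2-SVP in the gas phase. With both treatments in place, the value is a 28.1 kcal/mol barrier above the separated molecules, in free energy (low modes after Grimme, 1 M) at ωB97M-V/def2-TZVP//B3LYP-D3(BJ)/def2-SVP in the gas phase.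

The zero of the count can also move to the complex that the two molecules form. From there, the calculation has a 22.4 kcal/mol barrier above the complex of the two partners, in electronic energy at ωB97M-V/def2-TZVP//B3LYP-D3(BJ)/def2-SVP in the gas phase. The same zero in free energy carries a 26.5 kcal/mol barrier above the complex of the two partners, in free energy (harmonic, 1 M) at ωB97M-V/def2-TZVP//B3LYP-D3(BJ)/def2-SVP in the gas phase.

The step leads to the bridged product `CC(=O)N(C)[C@]12C=C[C@H](N=N1)N=N2`. The path ends with a -31.1 kcal/mol reaction energy between the minima at the two ends of the path, in electronic energy at ωB97M-V/def2-TZVP//B3LYP-D3(BJ)/def2-SVP in the gas phase. The geometry level has a -29.4 kcal/mol reaction energy between the minima at the two ends of the path, in electronic energy at B3LYP-D3(BJ)/def2-SVP in the gas phase. The relaxed molecules show a -36.2 kcal/mol reaction energy between the separate, relaxed molecules of the two sides, in electronic energy at ωB97M-V/def2-TZVP//B3LYP-D3(BJ)/def2-SVP in the gas phase. The blind forecast of -32.0 kcal/mol for the reaction energy in electronic energy between the separate, relaxed molecules of the two sides at ωB97M-V/def2-TZVP//B3LYP-D3(BJ)/def2-SVP in the gas phase lies 4.2 kcal/mol over the calculated value.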